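`[CH:6]#[N+:8][NH-:1].C[C:2]#[C:3]CO`

The ring to watch has five atoms, N1, N8, C6, C3 and C2, and the step reads `[CH:6]#[N+:8][NH-:1].C[C:2]#[C:3]CO>>C[c:2]1[nH:1][n:8][cH:6][c:3]1CO`. The step drawn here, read from left to right, is a 1,3-dipolar cycloaddition of a nitrile imine to an alkyne. The nitrile imine `[CH:6]#[N+:8][NH-:1]` is a three-atom chain: C6 carries one hydrogen and a triple bond to N8, N8 carries the formal plus charge, and N1 carries one hydrogen and the formal minus charge. The alkyne `C[C:2]#[C:3]CO` has a methyl group on C2 and a hydroxymethyl group on C3, with the triple bond C3-C2 between them. The one product, `C[c:2]1[nH:1][n:8][cH:6][c:3]1CO`, is a five-membered ring with no formal charges. Two bonds are new on that side: N1-C2 forms, joining the methyl-bearing carbon to the nitrogen, and C6-C3 forms, joining the hydroxymethyl-bearing carbon to the carbon of the old chain. Note for myself: no atom pair comes apart outright. What goes is the triple bonds: C6-N8 and C3-C2 are triple on the left and double in a Kekulé drawing of the product. The geometries, the harmonic frequencies and the energies all come from one level, B3LYP-D3(BJ)/def2-SVP in the gas phase; the class is one in which two molecules become one; both reaction energies are taken between the separate, relaxed molecules of the two sides, the reactant side's energy being taken off the product side's. This step's reaction energy is -109.6 kcal/mol in electronic energy and -102.5 kcal/mol with zero-point energy: a correction of +7.1 kcal/mol. Joining two molecules into one turns part of their free motion into vibrations; each vibration holds zero-point energy even at absolute zero, and the product side carries more of that energy. Leaving the class aside and counting all 22,029 computed steps in which two molecules become one, none larger than 28 non-hydrogen atoms, the median correction is +4.5 kcal/mol, four in five from +3.4 kcal/mol to +5.6 kcal/mol; where no class is known, add 4.5 kcal/mol to the electronic reaction energy and keep a margin of 1.1 kcal/mol. That count is mostly of cycloadditions, though, and a whole class of any kind can lie outside its margin. Set apart as this class, 384 counted steps show a median correction of +5.8 kcal/mol, with +5.3 kcal/mol to +7.0 kcal/mol for four in five; the step told here stands over that range. To estimate the reaction energy with zero-point energy of a further step of this class, add 5.8 kcal/mol to its electronic reaction energy and allow 1.2 kcal/mol, as far as that range reaches from the median; a margin here is on the correction alone, not on the reaction energy's own accuracy. On this step, by the count of molecules alone, -109.6 kcal/mol plus 4.5 kcal/mol gives -105.1 kcal/mol, 2.6 kcal/mol from the computed -102.5 kcal/mol: outside the count's margin of 1.1 kcal/mol. By the class's median, -109.6 kcal/mol plus 5.8 kcal/mol, the estimate for this step is -103.8 kcal/mol: a gap of 1.3 kcal/mol to the computed -102.5 kcal/mol, outside the class's margin of 1.2 kcal/mol; here the class's rule comes nearer.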